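In `Clc1c(N(C[CH:2]=[CH2:3])C(=O)c2cccc3c2scc3)[c:1]c(cc1)C(NO)=O>>c1cc([c:1]2c(N(C(c3c4sccc4ccc3)=O)C[C@H:2]2[CH2:3])c1Cl)C(=O)NO`, C2-C1 is the one bond that has to form, and as drawn no bond breaks. C3-C2 becomes a single bond. As drawn, the step is a closure of a five-membered ring by an aryl radical onto an allyl group. Which atoms and groups stand at the reacting centres? C1 is the radical carbon of the aryl ring. C2 is the inner alkene carbon of the allyl group on nitrogen, and C3 is its terminal methylene carbon. In the product, C3 bears the radical and C2 is a stereocentre. One ring neighbour of C1 carries the hydroxamic acid group, and the other carries the amide nitrogen. Chlorine stands on the ring carbon next to the one bearing that nitrogen. The nitrogen also holds the benzothiophene carbonyl group. The new ring consists of C1, the aryl carbon bonded to nitrogen, the nitrogen itself, the allyl methylene carbon and C2. How far apart are C2 and C1 in the transition structure, and how long is the alkene bond there, set against its length in the reactant and in the product? The computation returns C2-C1 at 2.30 Å in the transition structure, against a C2-C1 distance of 1.53 Å at the product end of the path. For the alkene bond it gives a C3-C2 separation of 1.32 Å at the path's start, a C3-C2 distance of 1.35 Å in the transition state and a C3-C2 distance of 1.48 Å at the path's end. How high is the barrier to this ring closure, and where does the step end? The neural network potential OrbMol v2 yielded the energies and structures. For the energies, barriers count from the minimum on the reactant side, in gas-phase electronic energy. The ring closure has a 1.7 kcal/mol barrier. The step comes out with a reaction energy of -33.5 kcal/mol, between the path's two minima. The path was traced from a single starting conformer. The potential stands in for ωB97M-V in def2-TZVPD.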